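In `c1csc([C:9]#[N+:8][O-:3])c1.OC[C:1]#[CH:2]>>OC[c:1]1[c:9](-c2cccs2)[n:8][o:3][cH:2]1`, C9 carries a thiophene ring and is triple-bonded to N8; N8 bears a formal positive charge and O3 a formal negative one. On the other partner, C1 and C2 share a triple bond, with a hydroxymethyl group on C1 and a hydrogen on C2. Two bonds form, C9-C1 and O3-C2. The product holds a five-membered ring of C1, C2, O3, N8 and C9, with the thiophene ring on C9 and the hydroxymethyl group on C1. The step drawn here, read from left to right, is a 1,3-dipolar cycloaddition of a nitrile oxide to an alkyne.

How high is the barrier of this step? Which kind of energy does a given number belong to, and from which zero is it counted? One convention serves the numbers below: unless something else is named, barriers are counted from the separated molecules and given in electronic energy, in the gas phase, at ωB97M-V/def2-TZVP//B3LYP-D3(BJ)/def2-SVP. The calculation finds for this step a 13.6 kcal/mol barrier at ωB97M-V/def2-TZVP//B3LYP-D3(BJ)/def2-SVP in the gas phase, in electronic energy, above the separated molecules. With zero-point energy included, the step has a 14.2 kcal/mol barrier at ωB97M-V/def2-TZVP//B3LYP-D3(BJ)/def2-SVP in the gas phase, in electronic energy with zero-point energy, above the separated molecules. Enthalpy comes next, with a 13.9 kcal/mol barrier at ωB97M-V/def2-TZVP//B3LYP-D3(BJ)/def2-SVP in the gas phase, in enthalpy, above the separated molecules.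

The free energy of activation is the difference in Gibbs energy between the transition state and the starting point, and it is the quantity that enters the rate constant of transition-state theory. The harmonic treatment gives a 26.2 kcal/mol barrier at ωB97M-V/def2-TZVP//B3LYP-D3(BJ)/def2-SVP in the gas phase, in free energy (harmonic, 1 atm), above the separated molecules. The treatment of low modes after Grimme gives a 27.1 kcal/mol barrier at ωB97M-V/def2-TZVP//B3LYP-D3(BJ)/def2-SVP in the gas phase, in free energy (low modes after Grimme, 1 atm), above the separated molecules. A change of standard state brings a 24.4 kcal/mol barrier at ωB97M-V/def2-TZVP//B3LYP-D3(BJ)/def2-SVP in the gas phase, in free energy (harmonic, 1 M), above the separated molecules and a 25.2 kcal/mol barrier at ωB97M-V/def2-TZVP//B3LYP-D3(BJ)/def2-SVP in the gas phase, in free energy (low modes after Grimme, 1 M), above the separated molecules.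

From where is the barrier counted? Every number so far starts at the separated molecules. The two partners also form a complex, the minimum at the reactant end of the path. Counted from that complex, the step has an 18.3 kcal/mol barrier at ωB97M-V/def2-TZVP//B3LYP-D3(BJ)/def2-SVP in the gas phase, in electronic energy, above the complex of the two partners. The harmonic free energy from the same complex gives a 21.1 kcal/mol barrier at ωB97M-V/def2-TZVP//B3LYP-D3(BJ)/def2-SVP in the gas phase, in free energy (harmonic, 1 atm), above the complex of the two partners. Counted from the complex of the two partners the barrier in electronic energy at B3LYP-D3(BJ)/def2-SVP in the gas phase is 6.1 kcal/mol higher than counted from the separated molecules. The depth of the complex is no sharp number here: in a double-zeta basis close partners borrow each other's basis functions, and that lowers both the complex and the transition state by a few kcal/mol against the separated molecules.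

Where does the step lead? The step shows a reaction energy of -74.6 kcal/mol at B3LYP-D3(BJ)/def2-SVP in the gas phase, in electronic energy, between the minima at the two ends of the path. The path ends with a reaction energy of -79.6 kcal/mol at ωB97M-V/def2-TZVP//B3LYP-D3(BJ)/def2-SVP in the gas phase, in electronic energy, between the minima at the two ends of the path.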